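Look at the left side of `CC(=O)OC[C:9](=[O:7])[CH2:5][SiH:3](C)C>>CC(=O)OC[C:9]([O:7][SiH:3](C)C)=[CH2:5]` first. Si3 carries a hydrogen and two methyl groups and sits on the methylene carbon C5. C5 is joined to the carbonyl carbon C9, whose oxygen is O7, and on its other side C9 holds a methylene that carries the ester group. On the right side, silicon sits on O7 and C5 has become a methylene end.

As drawn, from left to right, this step is a 1,3-shift of a silyl group from carbon to oxygen.

Reading the drawing, Si3-O7 forms and Si3-C5 breaks, while C5-C9 rises to a double bond and C9-O7 drops to a single bond.

From the structures alone, the forecaster reasoned that a silicon-oxygen bond would be much stronger than a silicon-carbon bond. It thought this gain would outweigh giving up a carbonyl pi bond for a weaker alkene pi bond. It expected the oxygen lone pair to add some conjugation with the new double bond. The ester-bearing methylene should pull a little density from that oxygen, at a limited cost. The forecaster concluded that the step would run downhill.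

For the climb, the forecaster pictured silicon bridging carbon and oxygen, roughly pentacoordinate. It reasoned that the old silicon-carbon bond would be largely broken while the new silicon-oxygen bond would still be forming. It expected the carbonyl to give only weak help to the negative charge developing on carbon. The small group on silicon should make the bridging somewhat easier.

Turning to the calculation, what follows is electronic energy at ωB97M-V/def2-TZVP on geometries from B3LYP-D3(BJ)/def2-SVP in the gas phase wherever nothing else is named, with each barrier counted from the reactant at its lowest located minimum. The climb comes out as a barrier of 32.6 kcal/mol in electronic energy above the reactant at its lowest located minimum at ωB97M-V/def2-TZVP//B3LYP-D3(BJ)/def2-SVP in the gas phase. The blind forecast of 33.0 kcal/mol for the barrier in electronic energy above the reactant at its lowest located minimum at ωB97M-V/def2-TZVP//B3LYP-D3(BJ)/def2-SVP in the gas phase was 0.4 kcal/mol too high, which counts as a hit.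

A chemist planning a reaction will want this figure in other kinds of energy. First comes a barrier of 31.5 kcal/mol in electronic energy with zero-point energy above the reactant at its lowest located minimum at ωB97M-V/def2-TZVP//B3LYP-D3(BJ)/def2-SVP in the gas phase. Next stands a barrier of 31.2 kcal/mol in enthalpy above the reactant at its lowest located minimum at ωB97M-V/def2-TZVP//B3LYP-D3(BJ)/def2-SVP in the gas phase.

The figure that ties a barrier to a rate is the full thermodynamic price of reaching the saddle point.

The calculation has a barrier of 31.7 kcal/mol in free energy (harmonic, 1 atm) above the reactant at its lowest located minimum at ωB97M-V/def2-TZVP//B3LYP-D3(BJ)/def2-SVP in the gas phase. Going from electronic energy to free energy (harmonic, 1 atm) at B3LYP-D3(BJ)/def2-SVP in the gas phase moves the barrier, counted from the reactant at its lowest located minimum, by 0.9 kcal/mol, which counts as about the same. Treating the low modes after Grimme gives a barrier of 31.9 kcal/mol in free energy (low modes after Grimme, 1 atm) above the reactant at its lowest located minimum at ωB97M-V/def2-TZVP//B3LYP-D3(BJ)/def2-SVP in the gas phase. With the other standard state, the figure is a barrier of 31.9 kcal/mol in free energy (low modes after Grimme, 1 M) above the reactant at its lowest located minimum at ωB97M-V/def2-TZVP//B3LYP-D3(BJ)/def2-SVP in the gas phase.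

The count also has a second starting point, the minimum at the reactant end of the path. From there the calculation shows a barrier of 30.6 kcal/mol in electronic energy above the minimum at the reactant end of the path at ωB97M-V/def2-TZVP//B3LYP-D3(BJ)/def2-SVP in the gas phase.

Now for where the step leads. The path ends with a reaction energy in electronic energy between the minima at the two ends of the path at ωB97M-V/def2-TZVP//B3LYP-D3(BJ)/def2-SVP in the gas phase that comes to -9.0 kcal/mol. The geometry method gives a reaction energy in electronic energy between the minima at the two ends of the path at B3LYP-D3(BJ)/def2-SVP in the gas phase that comes to -6.2 kcal/mol. The relaxed molecules show a reaction energy in electronic energy between the separate, relaxed molecules of the two sides at ωB97M-V/def2-TZVP//B3LYP-D3(BJ)/def2-SVP in the gas phase that comes to -6.7 kcal/mol. The blind forecast of -19.0 kcal/mol for the reaction energy in electronic energy between the separate, relaxed molecules of the two sides at ωB97M-V/def2-TZVP//B3LYP-D3(BJ)/def2-SVP in the gas phase was 12.3 kcal/mol too low.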